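`c1csc([C:5]#[N+:1][O-:2])c1.CC/[CH:9]=[CH:7]/C=O`

Here on the board is a ring of five reacting atoms, C5, N1, O2, C9 and C7, and the reaction that closes it: `c1csc([C:5]#[N+:1][O-:2])c1.CC/[CH:9]=[CH:7]/C=O>>CC[C@H:9]1[O:2][N:1]=[C:5](c2cccs2)[C@@H:7]1C=O`. The step drawn here, read from left to right, is a 1,3-dipolar cycloaddition of a nitrile oxide to an alkene. Reading the drawing, C5-C7 forms and O2-C9 forms, and these two new bonds close the ring. C7-C9 drops to a single bond. C5-N1, drawn as a triple bond on the left, stands as a double bond on the right, and the formal charges on N1 and O2 are gone. C7 keeps its carbonyl group. The transition state is s-trans: that group has its oxygen on the side of its bond to C7 away from the double bond C7-C9.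

Now let us ask what we mean by the barrier of this step. How high is it? In which kind of energy do we quote it, and from which zero do we count? We have one saddle point and several numbers to write beside it.

For the whole discussion, what follows is electronic energy at ωB97M-V/def2-TZVP on geometries from B3LYP-D3(BJ)/def2-SVP in the gas phase, with each barrier counted from the separated molecules, wherever nothing else is named. The calculation gives a barrier of 10.0 kcal/mol above the separated molecules, in electronic energy at ωB97M-V/def2-TZVP//B3LYP-D3(BJ)/def2-SVP in the gas phase.

We walk through the kinds of energy one at a time, starting from this bare electronic value. Zero-point energy comes next, and beside the previous entry we write a barrier of 10.9 kcal/mol above the separated molecules, in electronic energy with zero-point energy at ωB97M-V/def2-TZVP//B3LYP-D3(BJ)/def2-SVP in the gas phase. For enthalpy the board carries a barrier of 10.5 kcal/mol above the separated molecules, in enthalpy at ωB97M-V/def2-TZVP//B3LYP-D3(BJ)/def2-SVP in the gas phase.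

The free energy of activation is the Gibbs energy of the transition state minus that of the reactants in the chosen standard state, the quantity that transition state theory places in the exponent of the rate constant. With the harmonic treatment, the calculation has a barrier of 23.7 kcal/mol above the separated molecules, in free energy (harmonic, 1 atm) at ωB97M-V/def2-TZVP//B3LYP-D3(BJ)/def2-SVP in the gas phase. Now the low modes: their treatment after Grimme leaves us with a barrier of 24.7 kcal/mol above the separated molecules, in free energy (low modes after Grimme, 1 atm) at ωB97M-V/def2-TZVP//B3LYP-D3(BJ)/def2-SVP in the gas phase. Two entries remain for the standard state. The harmonic treatment yields a barrier of 21.8 kcal/mol above the separated molecules, in free energy (harmonic, 1 M) at ωB97M-V/def2-TZVP//B3LYP-D3(BJ)/def2-SVP in the gas phase. The low modes after Grimme yield a barrier of 22.8 kcal/mol above the separated molecules, in free energy (low modes after Grimme, 1 M) at ωB97M-V/def2-TZVP//B3LYP-D3(BJ)/def2-SVP in the gas phase.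

From where does the count start? The reactant end of the path offers a second starting point, and from there we write a barrier of 16.9 kcal/mol above the complex of the two partners, in electronic energy at ωB97M-V/def2-TZVP//B3LYP-D3(BJ)/def2-SVP in the gas phase. Beside it stands a barrier of 18.4 kcal/mol above the complex of the two partners, in free energy (low modes after Grimme, 1 atm) at ωB97M-V/def2-TZVP//B3LYP-D3(BJ)/def2-SVP in the gas phase.

How far apart do the two zeros lie? Counted from the complex of the two partners the barrier in electronic energy at B3LYP-D3(BJ)/def2-SVP in the gas phase is 9.5 kcal/mol higher than counted from the separated molecules. The depth of the complex is no sharp number here: in a double-zeta basis close partners borrow each other's basis functions, and that lowers both the complex and the transition state by a few kcal/mol against the separated molecules.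

Where does the step lead? The step shows a -30.4 kcal/mol reaction energy between the minima at the two ends of the path, in electronic energy at B3LYP-D3(BJ)/def2-SVP in the gas phase. We record a -40.7 kcal/mol reaction energy between the minima at the two ends of the path, in electronic energy at ωB97M-V/def2-TZVP//B3LYP-D3(BJ)/def2-SVP in the gas phase.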